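`C[CH:8]([CH:4]=O)[C:7](=O)[NH2:2]`

Let us draw the ring in which the bonds change: at the saddle point the reacting atoms N2, C4, C8 and C7 form a ring of four. We start from `C[CH:8]([CH:4]=O)[C:7](=O)[NH2:2]`. C8 carries a methyl group, the aldehyde carbon C4 and the amide carbon C7, and C7 holds the amino nitrogen N2. The products are `C[CH:8]=[C:7]=O` and `O=[CH:4][NH2:2]`. Reading one side against the other, N2-C4 forms, C8-C4 breaks and C7-N2 breaks. The bond C8-C7 rises to a double bond. So the amino group changes places from one carbonyl carbon to the other, and the carbon skeleton comes apart into two molecules, all in the same step.

Now we want an energy, and we need a convention for it. For everything we write on the board, barriers are counted from the minimum at the reactant end of the path; unless something else is named they are given in electronic energy, in the gas phase, at B3LYP-D3(BJ)/def2-SVP.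

How high is the saddle point above the reactant minimum, and what does the fragmentation cost from one end of the path to the other? For the climb the calculation gives a barrier of 58.6 kcal/mol in electronic energy above the minimum at the reactant end of the path at B3LYP-D3(BJ)/def2-SVP in the gas phase. Across the path it gives a reaction energy of 22.7 kcal/mol in electronic energy between the minima at the two ends of the path at B3LYP-D3(BJ)/def2-SVP in the gas phase.

How does that barrier move when we keep these geometries and change the level? We begin with the same functional and the same basis set, leaving the dispersion correction off. The calculation gives a barrier of 58.8 kcal/mol in electronic energy above the minimum at the reactant end of the path at B3LYP/def2-SVP//B3LYP-D3(BJ)/def2-SVP in the gas phase. Against the geometry's own level, going from B3LYP-D3(BJ)/def2-SVP to B3LYP/def2-SVP//B3LYP-D3(BJ)/def2-SVP, in electronic energy in the gas phase, moves the barrier, counted from the minimum at the reactant end of the path, by 0.2 kcal/mol, which counts as about the same.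

Next we change both functional and basis set. The calculation then gives a barrier of 59.4 kcal/mol in electronic energy above the minimum at the reactant end of the path at M06-2X/def2-TZVP//B3LYP-D3(BJ)/def2-SVP in the gas phase, with a reaction energy of 21.8 kcal/mol in electronic energy between the minima at the two ends of the path at M06-2X/def2-TZVP//B3LYP-D3(BJ)/def2-SVP in the gas phase. In this case going from B3LYP-D3(BJ)/def2-SVP to M06-2X/def2-TZVP//B3LYP-D3(BJ)/def2-SVP, in electronic energy in the gas phase, moves the barrier, counted from the minimum at the reactant end of the path, by 0.8 kcal/mol, which counts as about the same.

We stay with that basis set and take the remaining functional. Here the calculation gives a barrier of 60.4 kcal/mol in electronic energy above the minimum at the reactant end of the path at ωB97M-V/def2-TZVP//B3LYP-D3(BJ)/def2-SVP in the gas phase, with a reaction energy of 22.7 kcal/mol in electronic energy between the minima at the two ends of the path at ωB97M-V/def2-TZVP//B3LYP-D3(BJ)/def2-SVP in the gas phase. And what is the shift this time? By the calculation, going from B3LYP-D3(BJ)/def2-SVP to ωB97M-V/def2-TZVP//B3LYP-D3(BJ)/def2-SVP, in electronic energy in the gas phase, raises the barrier, counted from the minimum at the reactant end of the path, by 1.8 kcal/mol.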